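`Fc1ccc([C:2]#[N+:9][O-:5])cc1.C[C:4]#[C:6]C(F)(F)F`

Question: what happens to the barrier and the transition state of this nitrile oxide addition when the trifluoromethyl group on C6 of the alkyne is exchanged for a methoxy group?

The trifluoromethyl member is drawn as `Fc1ccc([C:2]#[N+:9][O-:5])cc1.C[C:4]#[C:6]C(F)(F)F>>C[c:4]1[c:2](-c2ccc(F)cc2)[n:9][o:5][c:6]1C(F)(F)F`, and the methoxy member as `Fc1ccc([C:2]#[N+:9][O-:5])cc1.CO[C:6]#[C:4]C>>CO[c:6]1[o:5][n:9][c:2](-c2ccc(F)cc2)[c:4]1C`. Both start from the nitrile oxide `[O-:5][N+:9]#[C:2]c1ccc(F)cc1`, in which C2 carries the fluorophenyl ring and is joined to N9, and N9 is joined to O5. In each alkyne, C4 carries a methyl group and C6 carries the varied group: the trifluoromethyl group in `C[C:4]#[C:6]C(F)(F)F`, and the methoxy group, bound through its oxygen, in `C[C:4]#[C:6]OC`. C2-C4 and O5-C6 form, so a ring of five atoms closes: C2, N9, O5, C6 and C4. The varied group sits directly on C6, an atom that gains a bond, and C4 next to it gains the other new bond.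

From the structures one would expect the oxygen on C6 to make C4 strongly nucleophilic. The forecaster reasoned that this polarization would suit the pairing of C2 with C4. The trifluoromethyl group should instead lower the empty orbital of the alkyne. The forecaster judged that pairing to be less sharply polarized and expected both partners to need more simultaneous distortion. The forecaster concluded that the methoxy member would have the lower barrier, and it guessed a figure for the gap.

Unless something else is named, an energy here is an electronic energy at ωB97M-V/def2-TZVP on geometries from B3LYP-D3(BJ)/def2-SVP in the gas phase, and a barrier is counted from the complex of the two partners. The blind forecast that the methoxy member would have the lower barrier does not hold: the barrier in electronic energy above the complex of the two partners at ωB97M-V/def2-TZVP//B3LYP-D3(BJ)/def2-SVP in the gas phase for the methoxy member, 21.3 kcal/mol, is higher than that for the trifluoromethyl member, 19.5 kcal/mol. In the calculation, the barrier in electronic energy above the complex of the two partners at ωB97M-V/def2-TZVP//B3LYP-D3(BJ)/def2-SVP in the gas phase of the methoxy member lies 1.8 kcal/mol above that of the trifluoromethyl member. As for the size of that difference, the blind forecast of 2.0 kcal/mol for the gap by which the methoxy member would lie below the other, both barriers taken in electronic energy above the complex of the two partners at ωB97M-V/def2-TZVP//B3LYP-D3(BJ)/def2-SVP in the gas phase, came out 3.8 kcal/mol too large.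

Now the two transition states, starting at the group that was exchanged. By bond order is meant the Wiberg bond order in the IAO basis, by charge the IAO charge, at B3LYP-D3(BJ)/def2-SVP. The varied group stands on C6. The bond to ask about next is O5-C6. O5-C6 at the transition state of the methoxy member, 2.46 Å, is longer than that bond at the transition state of the trifluoromethyl member, 2.23 Å. The other new bond, C2-C4, closes at C4. The two members are about the same in the C2-C4 distance and the charge on C2, all at the transition state. Within the trifluoromethyl member, at the transition state of the trifluoromethyl member, C2-C4 and O5-C6 are about equally far along. Along the path, the transition state is early in both members.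

The charges come next, beginning at the carbon that carries the group. The charge on C6 at the transition state of the trifluoromethyl member, -0.09 e, is more negative than that at the transition state of the methoxy member, 0.16 e. At its neighbour, the charge on C4 at the transition state of the trifluoromethyl member, -0.02 e, is more positive than that at the transition state of the methoxy member, -0.16 e. On the oxygen of the nitrile oxide, the charge on O5 at the transition state of the methoxy member, -0.37 e, is more negative than that at the transition state of the trifluoromethyl member, -0.29 e.

The step ends in the products `Cc1c(-c2ccc(F)cc2)noc1C(F)(F)F` and `COc1onc(-c2ccc(F)cc2)c1C`. The reaction energy in electronic energy between the minima at the two ends of the path at ωB97M-V/def2-TZVP//B3LYP-D3(BJ)/def2-SVP in the gas phase for the methoxy member, -87.0 kcal/mol, is lower than that for the trifluoromethyl member, -77.0 kcal/mol.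

Which feature of the transition states goes along with the barrier in this pair?

In this pair the lower barrier in electronic energy above the complex of the two partners at ωB97M-V/def2-TZVP//B3LYP-D3(BJ)/def2-SVP in the gas phase goes with the shorter O5-C6 distance at the transition state.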